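The diazene `C/[N:9]=[N:8]\[CH:3](C)C` carries a methyl group on N9 and, on N8, an isopropyl group attached through C3, the carbon that bears two methyl groups and the hydrogen H3. The step leads from it to `C/[N:9]=[NH+:8]\[C-:3](C)C`. The steps of one class all share one pattern of changing bonds between the same elements; in this step a hydrogen-nitrogen bond forms and a carbon-hydrogen bond breaks; the members are steps that start from one molecule, taken from two public data sets and computed anew. In the steps of one class the same bonds change and the same ones share an atom; the members have at most 9 non-hydrogen atoms. The reactant has no formal charge on any atom. In it, C3 has four neighbours: N8, the two methyl carbons and H3. N8 has two neighbours, C3 and N9, and carries no hydrogen. The atom that receives H3 is therefore the direct neighbour of the carbon that gives it up: N8-H3 forms and C3-H3 breaks in the same step. At the saddle point, C3, H3 and N8 form a ring of three atoms, and N9 lies outside that ring. New in the product are the N8-H3 bond and a pair of formal charges on adjacent atoms. N8 now bears the hydrogen and a positive charge, with C3 and N9 as its other neighbours. C3, with N8 and its two methyl groups as its three neighbours, bears a negative charge. The two charges cancel, and the product is neutral overall. Gas phase, electronic energies, barriers from the minimum at the reactant end of the path; the geometries come from B3LYP-D3(BJ)/def2-SVP. At B3LYP-D3(BJ)/def2-SVP this step's barrier is 59.3 kcal/mol, at ωB97M-V/def2-TZVP 64.3 kcal/mol: a move by +5.0 kcal/mol. Among the 223 steps of its class computed alike the median move is -0.8 kcal/mol; between -2.2 kcal/mol and +1.9 kcal/mol lie eight of ten: this step lies over the upper end of that span. Here the allowance outweighs the class's median move, -0.8 kcal/mol; for a next step of this class computed alike, add the class's median to its barrier at B3LYP-D3(BJ)/def2-SVP and allow 2.7 kcal/mol either way for the barrier at ωB97M-V/def2-TZVP: it held in eight of ten or more of these steps. This step's own barriers, 59.3 kcal/mol at B3LYP-D3(BJ)/def2-SVP and 64.3 kcal/mol at ωB97M-V/def2-TZVP, differ by 5.0 kcal/mol; the sum with the median, 58.5 kcal/mol, is 5.8 kcal/mol off, outside the allowance; here the barrier at B3LYP-D3(BJ)/def2-SVP taken as it is lies nearer than the sum. This step is one of the 223 steps counted.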